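Tert-butyl member: `[CH:2]#[N+:8][CH2-:1].CC(C)(C)C[C:9]#[CH:7]>>CC(C)(C)C[C:9]1=[CH:7][CH2:1][N:8]=[CH:2]1`. Benzyl member: `[CH:2]#[N+:8][CH2-:1].c1ccc(CC[C:9]#[CH:7])cc1>>c1ccc(CC[C:9]2=[CH:7][CH2:1][N:8]=[CH:2]2)cc1`. One class holds both reactions shown: taken from left to right as drawn, either one is a 1,3-dipolar cycloaddition of a nitrile ylide to an alkyne.

One swap separates the two drawings: a tert-butyl group in the tert-butyl member, a benzyl group in the benzyl member. Left-hand side, both cases: two separate molecules. One is the nitrile ylide, a chain of three heavy atoms: C2 is a terminal carbon triply bonded to N8, N8 carries the formal positive charge, and C1 is the methylene end with the formal negative charge. The other is a terminal alkyne, C9 triply bonded to C7, with a hydrogen on C7. Right-hand side: one uncharged molecule, a five-membered ring with one nitrogen in it. New bonds: C2-C9 forms and C1-C7 forms. Nothing breaks as drawn, but C9-C7 is triple on the left and double on the right, and the ylide's carbon-nitrogen triple bond is a double bond on the right. The swapped group sits further off from all this: on both sides it is bonded to a methylene carbon, and that methylene is bonded to C9.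

The four numbers rest on the structures optimised at B3LYP-D3(BJ)/def2-SVP; a difference of 1.0 kcal/mol or less is too close to call; above that, the lower reaction energy is the more negative or less positive one; only the level changes; the reaction energies stay electronic and in the gas phase; either member's reaction energy is a difference between the separate, relaxed molecules of the two sides: right-hand side less left-hand side.

For the reaction energy at B3LYP-D3(BJ)/def2-SVP the calculation returns -91.1 kcal/mol for the tert-butyl member and -92.8 kcal/mol for the benzyl member: a difference of 1.7 kcal/mol, and the benzyl member lies lower.

At B3LYP-D3(BJ)/def2-TZVP the reaction energy of the tert-butyl member is -85.8 kcal/mol and that of the benzyl member -87.4 kcal/mol: the benzyl member is lower in reaction energy by 1.6 kcal/mol.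

The difference, the benzyl member's reaction energy less the tert-butyl member's, is itself a reaction energy: that of a formal exchange, the benzyl member's reaction run forwards and the tert-butyl member's run backwards.

Putting B3LYP-D3(BJ)/def2-TZVP in place of B3LYP-D3(BJ)/def2-SVP shifts the tert-butyl member's reaction energy by +5.3 kcal/mol and the benzyl member's by +5.4 kcal/mol; that takes the difference from -1.7 kcal/mol to -1.6 kcal/mol: a change of 0.1 kcal/mol.

The count for this class covers 330 pairs built from 305 reactions: 0.3 kcal/mol is the median size of a difference's change, 5.7 kcal/mol that of a reaction energy's shift; in eight pairs out of ten the change is 0.6 kcal/mol or less; ranking is possible at B3LYP-D3(BJ)/def2-SVP for 193 pairs: at B3LYP-D3(BJ)/def2-TZVP the ranking comes out the same in 174, opposite in none, too close to call in 19; this pair is one of the pairs counted for the class.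

For a pair of the class that was not counted, the difference at B3LYP-D3(BJ)/def2-TZVP can be put equal to the one at B3LYP-D3(BJ)/def2-SVP, a rule that is off by 0.6 kcal/mol or less eight times out of ten; the lower member stays the lower in 174 of 193 pairs that can be ranked; for a single reaction energy the median shift is 5.7 kcal/mol: at least twice a difference's 0.3 kcal/mol; the accuracy of either level is not what these counts test.

Held against that rule, this pair's difference changes by 0.1 kcal/mol, within the rule's 0.6 kcal/mol; and the benzyl member keeps the lower reaction energy from B3LYP-D3(BJ)/def2-SVP to B3LYP-D3(BJ)/def2-TZVP.

How often such an estimate holds was counted on some computed cases of the class; for further cases it may hold less often.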